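Let us read the groups off the atoms that react in `C/[CH:2]=[N+:7](/C)[O-:3].FC(F)(F)[C:1]1=[CH:9]CCC1>>C[C@@H:2]1[N:7](C)[O:3][C@:1]2(C(F)(F)F)CCC[C@H:9]12`. In the left partner, C2 carries a methyl group and one hydrogen, N7 carries a methyl group and the formal positive charge, and O3 carries the formal negative charge. In the right partner, C1 bears the trifluoromethyl group and C9 bears one hydrogen, and the double bond between them lies in a ring of five carbons. Two bonds form, C2-C9 and O3-C1. C2-N7 drops to a single bond, and C9-C1 drops to a single bond. As drawn, from left to right, this step is a 1,3-dipolar cycloaddition of a nitrone to an alkene. The group on the reacting carbon of the ring sits under the dipole's middle atom, and the ring that holds the reacting double bond points away from that atom. At the saddle point, the reacting atoms form a ring of five atoms.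

We optimise the saddle point and the minima on both sides at B3LYP-D3(BJ)/def2-SVP, in the gas phase; every other level is a single point on those structures. How high is the saddle point at each level, and how far apart do the numbers lie? What reaction energy belongs to each level?

Here the level is B3LYP-D3(BJ)/def2-SVP in the gas phase, energies are told in electronic energy and a barrier is measured from the separated molecules, save where something else is named. For the climb to the saddle point, the calculation gives a 9.5 kcal/mol barrier at B3LYP-D3(BJ)/def2-SVP in the gas phase, in electronic energy, above the separated molecules. Our list of single points opens with a level that keeps the basis set and carries a plain functional. That level yields a 20.4 kcal/mol barrier at B3LYP/def2-SVP//B3LYP-D3(BJ)/def2-SVP in the gas phase, in electronic energy, above the separated molecules. Now we change the basis set and keep the functional of the geometry's own level. Here we arrive at a 9.7 kcal/mol barrier at B3LYP-D3(BJ)/6-31G(d)//B3LYP-D3(BJ)/def2-SVP in the gas phase, in electronic energy, above the separated molecules. Our list closes with another functional on the original basis set, which returns a 12.3 kcal/mol barrier at ωB97X-D/def2-SVP//B3LYP-D3(BJ)/def2-SVP in the gas phase, in electronic energy, above the separated molecules.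

At the other end of the step stands the relaxed product `C[C@H]1[C@H]2CCC[C@@]2(C(F)(F)F)ON1C`. The geometry's own level assigns it a -32.5 kcal/mol reaction energy at B3LYP-D3(BJ)/def2-SVP in the gas phase, in electronic energy, between the separate, relaxed molecules of the two sides. The plain functional comes out with a -23.4 kcal/mol reaction energy at B3LYP/def2-SVP//B3LYP-D3(BJ)/def2-SVP in the gas phase, in electronic energy, between the separate, relaxed molecules of the two sides. With the changed basis set, we write down a -33.4 kcal/mol reaction energy at B3LYP-D3(BJ)/6-31G(d)//B3LYP-D3(BJ)/def2-SVP in the gas phase, in electronic energy, between the separate, relaxed molecules of the two sides. The closing entry on our list is a -39.3 kcal/mol reaction energy at ωB97X-D/def2-SVP//B3LYP-D3(BJ)/def2-SVP in the gas phase, in electronic energy, between the separate, relaxed molecules of the two sides.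

Now we line the barriers up against the geometry's own level, in the order of our list. For the plain functional, set against B3LYP-D3(BJ)/def2-SVP, B3LYP/def2-SVP//B3LYP-D3(BJ)/def2-SVP raises the barrier, counted from the separated molecules, by 10.9 kcal/mol; both barriers are in electronic energy in the gas phase. Turning to the changed basis set, set against B3LYP-D3(BJ)/def2-SVP, B3LYP-D3(BJ)/6-31G(d)//B3LYP-D3(BJ)/def2-SVP moves the barrier, counted from the separated molecules, by 0.2 kcal/mol: the two values count as about the same; both barriers are in electronic energy in the gas phase. For the closing entry, set against B3LYP-D3(BJ)/def2-SVP, ωB97X-D/def2-SVP//B3LYP-D3(BJ)/def2-SVP raises the barrier, counted from the separated molecules, by 2.8 kcal/mol; both barriers are in electronic energy in the gas phase.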